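Let us put the two reactants on the board, `Clc1ccccc1[C:6]1=[CH:3][CH2:4]O[CH2:8]1` and `Fc1ccc([C:6]2=[CH:3][CH2:4]O[CH2:8]2)cc1`. Each is a five-membered ring with one oxygen. C4 and C8 are the two saturated carbons, and the ring oxygen stands between them. Each of them carries a hydrogen that leaves: H4 on C4 and H8 on C8. C6 and C3 share the ring double bond, with C6 joined to C8 and C3 joined to C4. The H4-C4 and C8-H8 bonds break and H4-H8 forms. Around the ring, C4-C3 and C6-C8 rise to double bonds and C3-C6 drops to a single bond, and the ring becomes a furan.

What do we change? Only the group on C6: 2-chlorophenyl in one member, 4-fluorophenyl in the other. C6 loses no hydrogen, but it stands next to C8 and two bonds from C4. The halogen is further off, on the benzene ring, with chlorine at the ortho position and fluorine at the para position.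

How far should that separate the two barriers? The forecaster reasoned that a halogen acting through the benzene ring on C4 and C8 would have a weak effect in either member. The forecaster thought that the ortho chlorine would twist its ring and reduce conjugation with the five-membered ring. It thought that the chlorine might also ease the loss of H8 a little. It expected these two effects to cancel largely. The forecaster expected the two barriers to be about the same, with the 4-fluorophenyl member perhaps very slightly lower.

Now to the calculation: the level is ωB97M-V/def2-TZVP//B3LYP-D3(BJ)/def2-SVP in the gas phase and the energies are given in electronic energy, unless something else is named; a barrier is counted from the reactant at its lowest located minimum. The blind forecast that the two barriers would come out about the same does not hold: the barrier in electronic energy above the reactant at its lowest located minimum at ωB97M-V/def2-TZVP//B3LYP-D3(BJ)/def2-SVP in the gas phase for the 2-chlorophenyl member, 53.1 kcal/mol, is lower than that for the 4-fluorophenyl member, 54.2 kcal/mol. As for the size of the gap, the blind forecast of 0.5 kcal/mol for the gap between the two barriers in electronic energy above the reactant at its lowest located minimum at ωB97M-V/def2-TZVP//B3LYP-D3(BJ)/def2-SVP in the gas phase came out 0.6 kcal/mol too small. Read from one member to the other, the barrier in electronic energy above the reactant at its lowest located minimum at ωB97M-V/def2-TZVP//B3LYP-D3(BJ)/def2-SVP in the gas phase of the 4-fluorophenyl member lies 1.1 kcal/mol above that of the 2-chlorophenyl member.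

We turn to each transition state. The changed group stands on C6, and C8 is its reacting neighbour. The bonds to ask about are C8-H8 and then H4-C4. The bond orders are of Wiberg's kind, in the IAO basis and the charges are IAO charges, at B3LYP-D3(BJ)/def2-SVP. H4-C4 and C8-H8 are about equally far along at the transition state of the 2-chlorophenyl member. Turning to the other member, at the transition state of the 4-fluorophenyl member, H4-C4 and C8-H8 are about equally far along. The transition state is central in both members. Setting the rest of the two saddle points beside each other, the two members are about the same in the mean share of their change in bond order that the three forming and breaking bonds have made, the charge on H4, the charge on C4, the charge on C8, the charge on H8 and the synchronicity, all at the transition state.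

Where does the step end? Each member finishes as a hydrogen molecule and its furan, `Clc1ccccc1-c1ccoc1` or `Fc1ccc(-c2ccoc2)cc1`. The reaction energy in electronic energy between the separate, relaxed molecules of the two sides at ωB97M-V/def2-TZVP//B3LYP-D3(BJ)/def2-SVP in the gas phase for the 4-fluorophenyl member, 15.0 kcal/mol, is higher than that for the 2-chlorophenyl member, 13.8 kcal/mol.

Back at the barriers for one last comparison, the barrier in electronic energy above the reactant at its lowest located minimum at B3LYP-D3(BJ)/def2-SVP in the gas phase for the 4-fluorophenyl member, 51.5 kcal/mol, is higher than that for the 2-chlorophenyl member, 50.4 kcal/mol.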